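`Fc1cc(F)cc([C:8]([CH:3]=[C:5]=[O:9])=[O:10])c1.[CH:4]#[CH:7]`

Start with what you can read off the drawing. In the first partner, C8 bears the difluorophenyl ring and the carbonyl oxygen O10. Next to C8 stands C3, a carbon with one hydrogen, and C3 is bonded to C5, the central carbon of the ketene, which carries O9. The second partner is the alkyne, with one hydrogen on each of C4 and C7. Here is the step: `Fc1cc(F)cc([C:8]([CH:3]=[C:5]=[O:9])=[O:10])c1.[CH:4]#[CH:7]>>Fc1cc(F)cc(-[c:8]2[cH:3][c:5](=[O:9])[cH:7][cH:4][o:10]2)c1`. As drawn, from left to right, this step is a [4+2] cycloaddition of an alpha-oxoketene with an alkyne to a 4H-pyran-4-one. Which bonds must form? Two of them: O10-C4 and C5-C7. The drawn product holds a six-membered ring with one oxygen in it. O10 is that ring oxygen, and O9 is the carbonyl oxygen on the ring.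

What should you expect from these structures alone? The forecaster reasoned that the ketene carbon C5 would be strongly electrophilic. It expected the alkyne to attack there, with C5-C7 changing before O10-C4. The lone pair on O10 would then swing onto C4 once the carbon skeleton was linked. The forecaster pictured a path in two stages through a single saddle point. It judged that the transition state would be central. The forecaster thought the alkyne a poor partner for want of a donor group, but it thought the ketene a willing electrophile. It inferred a height for the barrier from these two points.

Now follow the path from the reactant end. First, unless something else is named, an energy here is an electronic energy at B3LYP-D3(BJ)/def2-SVP in the gas phase, and a barrier is counted from the complex of the two partners. Bond orders are Wiberg bond orders in the IAO basis and charges are IAO charges.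

Keep your eye on O10-C4 and C5-C7. 25% into the stretch of the path in which the bonds change, the electronic energy at B3LYP-D3(BJ)/def2-SVP in the gas phase stands at 18.9 kcal/mol above the complex of the two partners; O10-C4 is 2.24 Å long (bond order 0.13), C5-C7 is 2.17 Å long (0.24). Where does the transition state lie? The transition state lies at 32% of the stretch of the path in which the bonds change. Now its character: the blind forecast that the transition state would be central does not hold: the two forming bonds have made 24% of their change in bond order at the transition state, on average: by that measure (under 40% early, over 60% late) it is early; where it lies on the way, in per cent of the stretch, is another measure. On the count of stages, the blind forecast that the path would run in two stages does not hold: the path runs in one stage. And do O10-C4 and C5-C7 change one after the other? The forecast that C5-C7 would change before O10-C4 along the path has the numbers leaning its way: they put C5-C7 ahead, though not by enough on every measure for a firm call.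

How high is the climb? The calculation finds a 25.5 kcal/mol barrier in electronic energy above the complex of the two partners at ωB97M-V/def2-TZVP//B3LYP-D3(BJ)/def2-SVP in the gas phase, beside a 19.6 kcal/mol barrier in electronic energy above the complex of the two partners at B3LYP-D3(BJ)/def2-SVP in the gas phase. The blind forecast of 27.0 kcal/mol for the barrier in electronic energy above the complex of the two partners at B3LYP-D3(BJ)/def2-SVP in the gas phase lies 7.4 kcal/mol over the calculated value.

Look again at O10-C4 and C5-C7. 98% into the stretch of the path in which the bonds change, the electronic energy at B3LYP-D3(BJ)/def2-SVP in the gas phase stands at 43.0 kcal/mol below the complex of the two partners; O10-C4 is 1.47 Å long (bond order 1.00), C5-C7 is 1.50 Å long (1.02). Note that the point at 98% of that stretch is not the path's end: its energy stands 16.2 kcal/mol above the minimum at the product end of the path. The step as a whole comes with a reaction energy in electronic energy between the minima at the two ends of the path at B3LYP-D3(BJ)/def2-SVP in the gas phase that comes to -59.2 kcal/mol.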